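The drawn reaction is `C(C)(C)NC(/[CH:8]=[CH:7]/C=C(\C)CCC=C(C)C)=O.[CH:4]1=[CH:9]C[CH:2]=[CH:6]1.FC(F)(c1cc(cc(NC(=S)NC2CCCCC2)c1)C(F)(F)F)F>>C(C=C(C)C)C/C(=C/[C@@H:7]1[C@@H:8](C(=O)NC(C)C)[C@@H:2]2[CH:6]=[CH:4][C@H:9]1C2)C.N(C(=S)NC1CCCCC1)c1cc(C(F)(F)F)cc(C(F)(F)F)c1`. The substrate, the cyclopentadiene and the aryl cyclohexyl thiourea stand on the left. On the right stand one new molecule and the same thiourea. In the substrate, C7 and C8 are the carbons of the alkene next to the amide group, and C8 bears that group. C9 and C2 are the two ends of the diene in the cyclopentadiene, joined through C4 and C6. The new bonds C7-C9 and C8-C2 form. C7-C8, C9-C4 and C6-C2 drop to single bonds, and C4-C6 turns into a double bond. The reaction is a Diels-Alder reaction of an unsaturated carbonyl compound with a thiourea beside it.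

What barrier would a reader of the structures name? The forecaster was given the structures, the changing bonds, the method and what was asked, but no number. The forecaster reasoned that the thiourea would bind the amide carbonyl oxygen and withdraw some electron density from the alkene. It expected an amide to be a weak activating group, since nitrogen donation would compete with the carbonyl's pull on the alkene. The forecaster argued that the alkenyl group on C7 would lose part of its conjugation at the saddle point. The forecaster judged that the thiourea's contact and the reactive diene would recover part of this penalty. The forecaster concluded that these terms would balance in one value for the barrier.

Which new bond should be the shorter at the saddle point? The forecaster reasoned that being beta to the carbonyl would make C7 the more electrophilic end of the alkene. It expected C7 to bond to C9 first. The forecaster thought the thiourea's grip on the carbonyl would increase this polarisation. It expected C8 to lag in bonding to C2. The forecaster also reasoned that the alkenyl group on C7 would temper the difference by spreading the orbital coefficient over the extended system.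

How high is the climb over this step? A neural network potential named OrbMol v2 supplied both geometries and energies. The potential imitates ωB97M-V/def2-TZVPD. Geometries and energies both include a correction from a small network trained on like steps at the potential's target DFT level. Gas-phase electronic energy is meant, counted from the starting minimum; in that minimum the molecules lie together as a single complex. The step comes with a barrier of 21.6 kcal/mol. The blind guess of 20.0 kcal/mol for the barrier lies 1.6 kcal/mol under the calculated value. Across the whole step the calculation shows a reaction energy of -20.8 kcal/mol between the minima at either end, the products staying together as one complex. The barrier starts from one arrangement and conformer of the partners, and a lower one may exist.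

What does the saddle point look like in its bonding? Wiberg bond orders come from GFN2-xTB. The new bonds show a C7-C9 bond order of 0.34 in the transition structure and a C8-C2 bond order of 0.28. The alkene of the substrate has a C7-C8 bond order of 1.40. The ring carbons of the diene show a C9-C4 bond order of 1.45, a C4-C6 bond order of 1.40 and a C6-C2 bond order of 1.49.

What are the distances between the reacting carbons? The product has C7-C9 of length 1.56 Å at the product end of the path and C8-C2 measuring 1.57 Å at the product end. The optimised saddle point has a C7-C9 distance of 2.14 Å. The guess of 2.12 Å for C7-C9 is 0.02 Å shorter than the calculated value. The other new bond comes out with a C8-C2 distance of 2.27 Å at the transition state. The forecast of 2.48 Å for C8-C2 is 0.21 Å longer than the calculated value. Not drawn is a hydrogen bond at all three points, from a hydrogen on nitrogen of the aryl cyclohexyl thiourea to a carbonyl oxygen. Not drawn is a hydrogen bond at all three points, from another hydrogen on nitrogen of the aryl cyclohexyl thiourea to a carbonyl oxygen. The carbonyl group on the alkene lies away from the diene (exo), and the other approach is not told here.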